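The question is how high the barrier of the step `c1(S(N(Cc2ccc(cc2)[N+]([O-])=O)[C@@H](C)[C@@:6]([NH2+:1]CCC)(OCC(F)(F)F)[O-:8])(=O)=O)ccc(Cl)cc1.[nH:2]1cccc[c:5]1=[O:7]>>c1(ccc(CN([C@@H](C)[C@:6](OCC(F)(F)F)([NH:1]CCC)[OH:8])S(c2ccc(Cl)cc2)(=O)=O)cc1)[N+]([O-])=O.c1ccc[n:2][c:5]1[OH:7]` is and how long O8-H2 and N1-H1 are at the saddle point.

On seeing the structures the forecaster pictured the pyridone as a two-handed shuttle laid against the substrate. As drawn, the step is a proton relay by way of 2-pyridone that turns a zwitterionic tetrahedral adduct into the neutral form.

Read off the drawing, the substrate has C6 bonded to N1, to O8, to the trifluoroethoxy oxygen and to a carbon that bears a methyl group and a sulfonamide nitrogen. N1 carries a propyl group, two hydrogens, one of them H1, and a formal positive charge, while O8 carries a formal negative charge. In the pyridone N2 carries H2 and is bonded to C5, and C5 is double-bonded to O7. Two bonds form, O8-H2 and H1-O7, and two break, N1-H1 and N2-H2. In the products O8 bears the former H2, O7 bears the former H1, and N2 has no hydrogen.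

The forecaster reasoned that adjacent charges on a single carbon would find very poor support in the gas phase. It expected neutralising them to be strongly favourable even after the cost of tautomerising the pyridone. The forecaster assumed that short contacts from O8 to H2 and from H1 to O7 would already be in place in the reactant. Little movement of the heavy atoms should then be needed. The forecaster judged that the alkoxide should remain the strongest base present despite the trifluoroethoxy group and the sulfonamide-bearing carbon. It reasoned that the ammonium on C6 would be unusually acidic beside its electronegative substituents. From all this the barrier should be only a shallow lip keeping the zwitterion a minimum at all. For the lengths the forecaster reasoned that the transfer of H2 to the naked alkoxide would be the more advanced one because the charge demand would be greatest there. H2 should sit near the middle and somewhat closer to O8 than in an ordinary contact of that kind. The N1-H1 bond should be stretched only modestly beyond its usual length.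

The coordinates and energies were taken from OrbMol v2, a neural network potential. Energies are gas-phase electronic energy, counted from the reactant-side minimum; in that minimum the molecules lie together as one complex.

What does the climb come to? The step has a barrier that comes to 5.4 kcal/mol. The blind forecast of 3.0 kcal/mol for the barrier lies 2.4 kcal/mol under the calculated value. The start is one located arrangement of the partners, in one conformer, which need not be the lowest.

The geometry comes next. Wiberg bond orders come from GFN2-xTB.

Take H2, set between N2 and O8. The bond to N2 has N2-H2 measuring 1.05 Å at the path's reactant end and an N2-H2 distance of 1.37 Å in the transition state. The bond orders of this pair are N2-H2 with a bond order of 0.34 and O8-H2 with a bond order of 0.52. On the O8 side the optimised structures have O8-H2 at 0.99 Å at the path's product end and an O8-H2 distance of 1.14 Å in the transition structure. The forecast of 1.20 Å for O8-H2 is 0.06 Å longer than the calculated value.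

The carbon-oxygen bonds on O8 and O7 come to C6-O8 with a bond order of 1.14 and O7-C5 with a bond order of 1.37.

H1 is the other moving atom, set between N1 and O7. Its two bonds stand at N1-H1 with a bond order of 0.69 and H1-O7 with a bond order of 0.19. The bond to O7 has H1-O7 of length 1.00 Å at the end of the path and an H1-O7 distance of 1.50 Å at the transition state. O8-H2 at the saddle point, 1.14 Å, is shorter than H1-O7, 1.50 Å. On the N1 side the computed geometries have an N1-H1 length of 1.04 Å at the start of the path and an N1-H1 distance of 1.10 Å in the transition structure. The guess of 1.12 Å for N1-H1 is 0.02 Å longer than the calculated value. The potential imitates ωB97M-V in def2-TZVPD. The energy of the saddle point was lowered by three tenths of a kcal/mol, to match DFT on steps of this kind. Zero-point energy is missing from the electronic energies, and a hydrogen moves in this step.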